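Faced with `[CH2:6]=[S+:4][O-:7].C[C:5]#[C:3]C(F)F>>C[C:5]1=[C:3](C(F)F)[CH2:6][S:4][O:7]1`, the forecaster thought of a single transition state in which both ends of the dipole would close onto the alkyne.

As drawn, from left to right, this step is a 1,3-dipolar cycloaddition of a sulfine (a thiocarbonyl oxide) to an alkyne. Partner A is `[CH2:6]=[S+:4][O-:7]`, which bears S4, C6 and O7, and partner B is `C[C:5]#[C:3]C(F)F`, which bears C3 and C5.

The drawing settles the connectivity. S4 links C6, a methylene end, to O7, and the formal charges stand on S4 and O7. C3 carries the difluoromethyl group and C5 carries the methyl group. C6-C3 and O7-C5 are the two bonds that form, and the product ring holds five atoms: C3, C5, O7, S4 and C6. C6-S4 drops to a single bond, and the triple bond between C3 and C5 is drawn double in the product.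

The forecaster judged the alkyne to be almost unactivated. It reasoned that the difluoromethyl group on C3 should be only mildly electron-withdrawing, and that the methyl group on C5 should be mildly donating. The forecaster argued that the orbital gap should not be small, and it thought sulfines to be no especially reactive dipoles. The forecaster expected the dipole to give up its delocalization over sulfur, oxygen and carbon on the way to the ring. From these points one would expect a barrier befitting a neutral pericyclic step, counted from the complex of the two partners.

For the geometry, the forecaster pictured an asynchronous transition state. It reasoned that the softer carbon end at C6 would reach for C3, the alkyne carbon that it expected to be slightly more electrophilic, though that ranking is probably mistaken, as the two substituents should make C5 the more electrophilic one. The forecaster expected C6-C3 to be the more advanced bond, and it expected O7-C5 to stay behind at a greater distance. The forecaster argued that a strongly exothermic ring closure would push the transition state toward the reactant side. It concluded that the transition state would be central.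

The path runs in one stage. How high is the climb along that path? Barriers are counted from the complex of the two partners; unless something else is named they are given in electronic energy, in the gas phase, at ωB97M-V/def2-TZVP//B3LYP-D3(BJ)/def2-SVP. In the calculation, keeping the structures of the saddle point and of the minima on both sides as B3LYP-D3(BJ)/def2-SVP gave them, the barrier in electronic energy above the complex of the two partners in the gas phase is 17.7 kcal/mol at B3LYP-D3(BJ)/def2-SVP, 21.7 kcal/mol at B3LYP-D3(BJ)/def2-TZVP, 20.0 kcal/mol at M06-2X/6-311+G(d,p), 19.3 kcal/mol at M06-2X/6-31G(d) and 24.2 kcal/mol at ωB97M-V/def2-TZVP. The blind forecast of 22.0 kcal/mol for the barrier in electronic energy above the complex of the two partners at ωB97M-V/def2-TZVP//B3LYP-D3(BJ)/def2-SVP in the gas phase came out 2.2 kcal/mol too low.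

The whole step comes with a -50.3 kcal/mol reaction energy in electronic energy between the minima at the two ends of the path at ωB97M-V/def2-TZVP//B3LYP-D3(BJ)/def2-SVP in the gas phase. Continuum treatments of two solvents come next. Going from the gas phase to the SMD (solvation model based on density) continuum model of acetonitrile at B3LYP-D3(BJ)/def2-SVP, in electronic energy, moves the barrier, counted from the complex of the two partners, by 1.0 kcal/mol, which counts as about the same. Going from the gas phase to the SMD (solvation model based on density) continuum model of toluene at B3LYP-D3(BJ)/def2-SVP, in electronic energy, moves the barrier, counted from the complex of the two partners, by 0.9 kcal/mol, which counts as about the same.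

How far apart do the reacting atoms stand at the top of the climb? The optimised structure has C6-C3 at 2.17 Å at the transition state. The forecast of 2.15 Å for C6-C3 came out 0.02 Å too short, which counts as a hit. The second new bond appears with O7-C5 at 2.28 Å. The forecast of 2.45 Å for O7-C5 came out 0.17 Å too long. For comparison, the finished ring has C6-C3 at 1.51 Å at the product end of the path and O7-C5 at 1.36 Å.

The encounter of the two partners comes next. Among the frontier orbitals, the gap from the HOMO of partner A to the LUMO of partner B at B3LYP-D3(BJ)/def2-SVP, 7.5 eV, is larger than the gap from the HOMO of partner B to the LUMO of partner A at B3LYP-D3(BJ)/def2-SVP, 5.5 eV. By bond order is meant the Wiberg bond order in the IAO basis, by charge the IAO charge, at B3LYP-D3(BJ)/def2-SVP. Partner B has given up 0.04 e of charge at the transition state, and partner A has taken up 0.04 e of charge at the transition state.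

What remains is the state of the bonds at the saddle point. The two new bonds show a bond order of 0.35 for C6-C3 at the transition state and a bond order of 0.25 for O7-C5. The bonds of the partners show a bond order of 1.39 for C6-S4, a bond order of 2.41 for C3-C5 and a bond order of 1.18 for S4-O7. C6-C3 has covered 35% of the way to its product bond order, and O7-C5 has covered 23% of the way to its product bond order. On average the two forming bonds stand at 29% of their change in bond order. The blind forecast that the transition state would be central does not hold: this is an early transition state.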